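Which bonds have to be made and broken when `C[C:1]1=[C:7](c2ncco2)[C:9](=[O:2])[C:6](=[O:5])[O:8]1>>C[C:1]([C:7](c1ncco1)=[C:9]=[O:2])=[O:8].[C-:6]#[O+:5]` runs from left to right?

O8-C6 and C6-C9 are the two bonds that break, and the drawing has no bond that forms between atoms unbonded in the reactant. As drawn, from left to right, this step is a loss of carbon monoxide from a furan-2,3-dione to an alpha-oxoketene. The reactant is a five-membered ring of C1, C7, C9, C6 and O8. C1 carries a methyl group and O8, and it is double-bonded to C7. C7 carries an oxazole ring, attached through the ring carbon that stands between the ring nitrogen and the ring oxygen. C9 is a ketone carbon with O2 as its oxygen, and C6 is a carbonyl carbon with O5 as its oxygen. C6 and O5 leave as a separate molecule, drawn with a triple bond, a formal minus charge on C6 and a formal plus charge on O5. In the other product, O8-C1 rises to a double bond and C7-C1 drops to a single bond. C1 is now the carbonyl carbon of an acetyl group on C7. C9-C7 rises to a double bond, and C9 stands between C7 and O2 with a double bond to each.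

The structures are the gas-phase ones throughout, and a solvent model is laid on them in single-point calculations; the level is B3LYP-D3(BJ)/def2-SVP throughout, and the kind of energy is electronic; each barrier stands above the reactant at its lowest located minimum. This step's barrier stands at 35.6 kcal/mol in a conductor-like polarizable continuum model of acetonitrile and at 36.8 kcal/mol in the SMD (solvation model based on density) continuum model of acetonitrile, and the shift is +1.2 kcal/mol. Looking at all 368 counted steps of this class, the shift of the barrier has +1.2 kcal/mol as its median and +0.9 kcal/mol to +1.5 kcal/mol as the span of eight in ten; this step is one of the counted; it lies within that span. When a further step of the class is taken up, add 1.2 kcal/mol to the value in the conductor-like model of acetonitrile, and the result estimates that step's barrier in the SMD model of acetonitrile, the margin being 0.3 kcal/mol, the span's greatest distance from the median; that margin is on the change of model alone. For the step at hand, 35.6 kcal/mol plus 1.2 kcal/mol gives 36.8 kcal/mol, the very value computed in the SMD model of acetonitrile, to the tenth; had nothing been added, 1.2 kcal/mol would lie between the two.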